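`C(c1c[c:6](-c2ccc(F)cc2)[n:8]([c:2]1[CH3:7])-[c:1]1[cH:5]cc(F)c[c:4]1F)N1CCN(C)CC1`
`c1c[c:10](-[c:17]2[n:11]([c:14]([CH3:12])nn2)-[c:13]2[c:9](ccc[cH:15]2)F)c(-c2ccccc2)cc1`

A pyrrole ring and a benzene ring are joined through the bond N8-C1 in `C(c1c[c:6](-c2ccc(F)cc2)[n:8]([c:2]1[CH3:7])-[c:1]1[cH:5]cc(F)c[c:4]1F)N1CCN(C)CC1`, compound P. The benzene ring holds two fluorine atoms, one of them on C4. The pyrrole ring also carries a fluorophenyl ring on C6, a methyl group on C2, and, on the carbon bonded to C2, a methylene link to a methylpiperazine ring. A triazole ring and a benzene ring are joined through the bond N11-C13 in `c1c[c:10](-[c:17]2[n:11]([c:14]([CH3:12])nn2)-[c:13]2[c:9](ccc[cH:15]2)F)c(-c2ccccc2)cc1`, compound Q. Here the benzene ring holds one fluorine atom, on C9, and the triazole ring carries a methyl group on C14 and a biphenyl group on C17.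

The step, each time, is a biaryl-type turn through the plane. Each axis runs from the nitrogen of a five-membered ring to a carbon of a six-membered ring. The energies and structures were obtained with OrbMol v2, which is a neural network potential. The drawings place the same kinds of group around both axes. Next to the axis of compound P, C6 bears an aryl ring, C2 bears a methyl group, C5 bears a hydrogen and C4 bears a fluorine. Of the four atoms beside the axis of compound Q, C17 bears an aryl ring, C14 bears a methyl group, C15 bears a hydrogen and C9 bears a fluorine. The difference at the axis lies within the five-membered ring: N8 is the sole nitrogen of the pyrrole ring, whereas N11 shares the triazole ring with two further nitrogen atoms.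

In the flat form of compound P C2 lines up with C5, and C6 with C4. The twist of one ring against the other of compound P goes from about 65° before the turn to 12° at the saddle and to about 65° after the turn. At the saddle point, where C2 of compound P meets C5, H7···H5 is down to 1.87 Å. The measure is gas-phase electronic energy, from the starting form. The turn demands a barrier of 24.7 kcal/mol for compound P. A single starting conformer stands behind each barrier. The end of compound P lies at 0.5 kcal/mol against the start, which counts as level. The potential approximates ωB97M-V in def2-TZVPD.

In the flat form of compound Q C14 lines up with C15, and C17 with C9. Before the turn the angle between the two ring planes of compound Q is about 65°, at the transition state 8°, after the turn about 65°. At the saddle point, where C14 of compound Q meets C15, H12···H15 is down to 1.92 Å. C17-C10 of compound Q turns as well on the way. This passage requires a climb of 19.4 kcal/mol to the saddle point for compound Q. The second minimum of compound Q sits 5.0 kcal/mol above the first. One saddle point was located for each molecule, and others may exist. The two climbs now stand side by side, each counted from its own starting form. The barrier of compound P is 5.3 kcal/mol higher than that of compound Q. Compound P carries a methylpiperazine ring on its pyrrole ring, and compound Q carries a further benzene ring on the ring of C10. The molecules differ in more than the groups beside the axis.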